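`C[C:7]([CH:6]=[CH2:1])=[CH2:3].C[N:2]=[O:4]>>C[C:7]1=[CH:6][CH2:1][N:2](C)[O:4][CH2:3]1`

`CS(=O)(=O)[C:7]([CH:6]=[CH2:1])=[CH2:3].C[N:2]=[O:4]>>CS(=O)(=O)[C:7]1=[CH:6][CH2:1][N:2](C)[O:4][CH2:3]1`

As drawn, from left to right, either reaction is a hetero-Diels-Alder reaction of a diene with a heterodienophile.

Both reactions share one partner and one set of bond changes. In the methyl member and in the methylsulfonyl member alike, the heterodienophile is nitrosomethane, with a methyl group on N2 and a double bond between N2 and O4. The diene in each is a four-carbon chain, C1, C6, C7, C3, with double bonds at C1-C6 and C7-C3. Two bonds form, C1-N2 and C3-O4, and no pair of bonded atoms is separated. C1-C6 drops to a single bond, C7-C3 drops to a single bond, and N2-O4 drops to a single bond, while C6-C7 rises to a double bond. The one group that is changed stands on C7: the methyl member has a methyl group there, and its diene is isoprene; the methylsulfonyl member has a methylsulfonyl group there, attached through sulfur. C7 is an inner carbon of the diene. It takes part in neither of the forming bonds and is directly bonded to C3, a terminal carbon that gains the bond to O4. Each product is a six-membered ring of O4, N2, C1, C6, C7 and C3, with its one carbon-carbon double bond at C6-C7, the methyl group on N2 and the changed group still on C7.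

A barrier means, for both members, the height above the separated molecules; a gap is called only where it is larger than 1.0 kcal/mol; each structure is the one optimised at B3LYP-D3(BJ)/def2-SVP, whatever the level of its energy; all barriers here are electronic energies in the gas phase. At M06-2X/def2-TZVP the calculation gives 13.5 kcal/mol for the methyl member and 8.9 kcal/mol for the methylsulfonyl member; the gap is 4.6 kcal/mol, and the lower barrier is the methylsulfonyl member's. The barriers at ωB97M-V/def2-TZVP are 14.8 kcal/mol for the methyl member and 10.0 kcal/mol for the methylsulfonyl member; the methylsulfonyl member's is the lower by 4.8 kcal/mol. The methyl member's barrier moves by +1.3 kcal/mol from M06-2X/def2-TZVP to ωB97M-V/def2-TZVP, the methylsulfonyl member's by +1.1 kcal/mol; the methylsulfonyl member's barrier less the methyl member's makes a gap of -4.6 kcal/mol before the change and of -4.8 kcal/mol after, a move of 0.2 kcal/mol. Over 527 counted pairs, made of 530 reactions of this class, the same change of level moves a barrier by 0.5 kcal/mol in the median and a pair's gap by 0.2 kcal/mol, sizes without sign; eight of ten gaps move by 0.4 kcal/mol or less; the order that is called at M06-2X/def2-TZVP, in 379 pairs, stands at ωB97M-V/def2-TZVP in 361, is turned round in none and is too close to call in 18; the count holds this pair too. As for a further pair of this class, what the gap is at M06-2X/def2-TZVP serves as the estimate at ωB97M-V/def2-TZVP, and 0.4 kcal/mol is what eight of ten keep within; the barriers themselves move at least twice as far: 0.5 kcal/mol in the median against 0.2 kcal/mol; the 0.4 kcal/mol comes from the spread of the gaps' moves and holds nothing of the error of either level. With 0.2 kcal/mol, the move of this pair's gap lies within the 0.4 kcal/mol that eight of ten keep; and the order stands: the lower barrier is the methylsulfonyl member's at M06-2X/def2-TZVP and at ωB97M-V/def2-TZVP.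

How often such an estimate holds was counted on some computed cases of the class; for further cases it may hold less often.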